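`CCC(=O)[C:9]1=[CH:1][CH:6]=[CH:10][CH2:2][S:5](=O)(=O)[CH2:3]1`

C2-S5 and C3-S5 are the two bonds that have to break in `CCC(=O)[C:9]1=[CH:1][CH:6]=[CH:10][CH2:2][S:5](=O)(=O)[CH2:3]1>>CCC(=O)[C:9](/[CH:1]=[CH:6]\[CH:10]=[CH2:2])=[CH2:3].O=[S:5]=O`. Nothing forms between atoms that stood apart.

The step drawn here, read from left to right, is a cheletropic loss of sulfur dioxide from a 2,7-dihydrothiepine 1,1-dioxide to a hexa-1,3,5-triene whose middle double bond is cis along the chain.

What is the starting molecule? `CCC(=O)[C:9]1=[CH:1][CH:6]=[CH:10][CH2:2][S:5](=O)(=O)[CH2:3]1` is a seven-membered ring of six carbons and one sulfur, running S5, C2, C10, C6, C1, C9, C3 and back to S5. S5 carries two oxygens and stands between the methylene carbons C2 and C3. The ring's two double bonds are C1-C9 and C6-C10, joined through the single bond C1-C6. C9 carries the propanoyl group, and C1, C6 and C10 each carry one hydrogen.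

What do the two breaks leave? S5 departs with its two oxygens as `O=S=O`, and the carbons remain as the open chain `[CH2:2]=[CH:10]/[CH:6]=[CH:1]\[C:9](=[CH2:3])C(=O)CC`. C2-C10, C6-C1 and C9-C3 rise to double bonds, while C10-C6 and C1-C9 drop to single bonds. C2 and C3 are now methylene ends.

B3LYP-D3(BJ)/def2-SVP, gas phase, for energies, geometries and harmonic frequencies alike; in this class one molecule passes through the saddle point, and both barriers count from the reactant at its lowest located minimum. A barrier with zero-point energy is the electronic barrier plus the change in the energy that vibrations retain at absolute zero.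

The electronic barrier of this step, 20.5 kcal/mol, becomes 17.7 kcal/mol with zero-point energy: the correction amounts to -2.8 kcal/mol. -2.7 kcal/mol is the median correction over 109 of the class's steps, and -3.0 kcal/mol to -2.5 kcal/mol holds four in five of them; the step told here lies inside that range.

The rule to carry over: electronic barrier less 2.7 kcal/mol gives the barrier with zero-point energy, within 0.3 kcal/mol for at least four in five counted steps. Applied here the rule yields 17.8 kcal/mol, the calculation 17.7 kcal/mol; that leaves 0.1 kcal/mol, which is inside the margin. With the geometries unchanged, a better level, ωB97M-V/def2-TZVP, gives this step an electronic barrier of 37.1 kcal/mol.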